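`[CH2:7]=[N+:9]=[N-:1].CC(=O)O[C:2]1=[CH:3]CCC1`

Five atoms take part in the bond changes: N1, N9 and C7 of the first molecule, C2 and C3 of the second. At the saddle point these five reacting atoms form a ring.

The first molecule is `[CH2:7]=[N+:9]=[N-:1]`, a chain of three atoms with the methylene carbon C7 at one end and the formally negative N1 at the other; N9 in the middle carries the formal positive charge. The second molecule is `CC(=O)O[C:2]1=[CH:3]CCC1`. Its double bond lies inside a carbocycle, C2 bears the acetoxy group, and C3 bears a hydrogen. The product is `CC(=O)O[C@:2]12CCC[C@H:3]1[CH2:7][N:9]=[N:1]2`.

Reading from one drawing to the other, two bonds form: C7-C3 is a new bond, and N1-C2 is a new bond. C7-N9 drops to a single bond. C3-C2 drops to a single bond as well. The formal charges on N9 and N1 are gone in the product, and C2 and C3 have become the two atoms shared by both rings of the bicycle.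

That is the step as drawn. What I want as a bench chemist is the height of the hill, and here a practical point comes in. The saddle point and the minima on both sides were optimised once; the other levels are single points on those same structures. For the conventions, the level is B3LYP-D3(BJ)/def2-SVP in the gas phase and the energies are given in electronic energy, unless something else is named; a barrier is counted from the separated molecules.

How does the barrier change when the structures are kept and only the level is exchanged? What does each of the three other levels do to it?

Take the change of basis set within the same method to begin with. Here, set against B3LYP-D3(BJ)/def2-SVP, B3LYP-D3(BJ)/6-31G(d)//B3LYP-D3(BJ)/def2-SVP lowers the barrier, counted from the separated molecules, by 1.4 kcal/mol, both in electronic energy in the gas phase. With the triple-zeta basis, set against B3LYP-D3(BJ)/def2-SVP, B3LYP-D3(BJ)/def2-TZVP//B3LYP-D3(BJ)/def2-SVP raises the barrier, counted from the separated molecules, by 3.0 kcal/mol, both in electronic energy in the gas phase. Then comes the remaining level, for which set against B3LYP-D3(BJ)/def2-SVP, M06-2X/def2-TZVP//B3LYP-D3(BJ)/def2-SVP raises the barrier, counted from the separated molecules, by 5.2 kcal/mol, both in electronic energy in the gas phase.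

Now the heights themselves, in the same order. For this addition, the barrier in electronic energy above the separated molecules in the gas phase, always with the saddle point and the minima on both sides as optimised at B3LYP-D3(BJ)/def2-SVP, comes to 11.3 kcal/mol at B3LYP-D3(BJ)/def2-SVP, 9.9 kcal/mol at B3LYP-D3(BJ)/6-31G(d), 14.2 kcal/mol at B3LYP-D3(BJ)/def2-TZVP and 16.4 kcal/mol at M06-2X/def2-TZVP.

What does the step give back once both new bonds are closed? At the level of the optimisation the computed result is a reaction energy in electronic energy between the separate, relaxed molecules of the two sides at B3LYP-D3(BJ)/def2-SVP in the gas phase that comes to -38.2 kcal/mol. The next level yields a reaction energy in electronic energy between the separate, relaxed molecules of the two sides at B3LYP-D3(BJ)/6-31G(d)//B3LYP-D3(BJ)/def2-SVP in the gas phase that comes to -42.3 kcal/mol. The triple-zeta single points give a reaction energy in electronic energy between the separate, relaxed molecules of the two sides at B3LYP-D3(BJ)/def2-TZVP//B3LYP-D3(BJ)/def2-SVP in the gas phase that comes to -33.9 kcal/mol. The remaining level has a reaction energy in electronic energy between the separate, relaxed molecules of the two sides at M06-2X/def2-TZVP//B3LYP-D3(BJ)/def2-SVP in the gas phase that comes to -40.5 kcal/mol.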